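The question is how high the barrier is for the rearrangement of `[CH2:6]=[C:4](COC)[CH2:7][N+:2](C)(C)[O-:5]` into `C=C(COC)CON(C)C`, and on which choices that number depends.

N2 carries two methyl groups, a formal positive charge and O5, which bears the formal negative charge. N2 is also bonded to the methylene carbon C7. C7 is bonded to C4, which carries the methoxymethyl group and is doubly bonded to the methylene end C6. In the product, O5 is bonded to both C6 and N2, and C4 is doubly bonded to C7. So C6-O5 forms, C7-N2 breaks, C4-C7 rises to a double bond and C6-C4 drops to a single bond.

The forecaster expected the main cost of the barrier to be the partial breaking of C7-N2 and the disruption of the alkene, and it pictured the negatively charged oxygen stabilising the transition state. The forecaster reasoned that the new carbon-oxygen bond would outweigh the lost carbon-nitrogen bond, and that the end of the charge separation would add further stabilisation. The forecaster judged that alkene substitution would contribute almost nothing, since C4 would keep its methoxymethyl group and merely exchange one methylene partner for the other.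

Any energy first needs a convention: unless something else is named, an energy here is an electronic energy at ωB97M-V/def2-TZVP on geometries from B3LYP-D3(BJ)/def2-SVP in the gas phase, and a barrier is counted from the reactant at its lowest located minimum. The step then has a 25.3 kcal/mol barrier in electronic energy above the reactant at its lowest located minimum at ωB97M-V/def2-TZVP//B3LYP-D3(BJ)/def2-SVP in the gas phase. The blind forecast of 21.0 kcal/mol for the barrier in electronic energy above the reactant at its lowest located minimum at ωB97M-V/def2-TZVP//B3LYP-D3(BJ)/def2-SVP in the gas phase was 4.3 kcal/mol too low. The step as a whole comes to a -11.2 kcal/mol reaction energy in electronic energy between the separate, relaxed molecules of the two sides at ωB97M-V/def2-TZVP//B3LYP-D3(BJ)/def2-SVP in the gas phase. The blind forecast of -24.0 kcal/mol for the reaction energy in electronic energy between the separate, relaxed molecules of the two sides at ωB97M-V/def2-TZVP//B3LYP-D3(BJ)/def2-SVP in the gas phase was 12.8 kcal/mol too low.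

The starting point is a choice as well. The path itself ends on the reactant side in a minimum of its own, which yields a 23.4 kcal/mol barrier in electronic energy above the minimum at the reactant end of the path at ωB97M-V/def2-TZVP//B3LYP-D3(BJ)/def2-SVP in the gas phase.

The level of theory is the next choice. With the saddle point and the minima on both sides kept as optimised at B3LYP-D3(BJ)/def2-SVP, the barrier in electronic energy above the reactant at its lowest located minimum in the gas phase comes to 14.7 kcal/mol at B3LYP-D3(BJ)/def2-SVP, 27.0 kcal/mol at M06-2X/def2-TZVP, 23.7 kcal/mol at ωB97X-D/6-311+G(d,p) and 25.3 kcal/mol at ωB97M-V/def2-TZVP. Set against the level of the geometries, going from B3LYP-D3(BJ)/def2-SVP to M06-2X/def2-TZVP//B3LYP-D3(BJ)/def2-SVP, in electronic energy in the gas phase, raises the barrier, counted from the reactant at its lowest located minimum, by 12.3 kcal/mol. In the same way, going from B3LYP-D3(BJ)/def2-SVP to ωB97X-D/6-311+G(d,p)//B3LYP-D3(BJ)/def2-SVP, in electronic energy in the gas phase, raises the barrier, counted from the reactant at its lowest located minimum, by 9.0 kcal/mol.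

Continuum solvent comes last, with two models for each of two solvents. For the first solvent, going from the gas phase to a conductor-like polarizable continuum model of acetonitrile at B3LYP-D3(BJ)/def2-SVP, in electronic energy, raises the barrier, counted from the reactant at its lowest located minimum, by 4.7 kcal/mol, and going from the gas phase to the SMD (solvation model based on density) continuum model of acetonitrile at B3LYP-D3(BJ)/def2-SVP, in electronic energy, raises the barrier, counted from the reactant at its lowest located minimum, by 3.6 kcal/mol. For the second solvent, going from the gas phase to a conductor-like polarizable continuum model of toluene at B3LYP-D3(BJ)/def2-SVP, in electronic energy, raises the barrier, counted from the reactant at its lowest located minimum, by 2.5 kcal/mol, and going from the gas phase to the SMD (solvation model based on density) continuum model of toluene at B3LYP-D3(BJ)/def2-SVP, in electronic energy, raises the barrier, counted from the reactant at its lowest located minimum, by 1.4 kcal/mol.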